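You keep saying "the barrier" of this step, but how many numbers can that word stand for?

Let us start with the drawing: `CC1(C(F)(F)F)CC[C:4](=[O+:8][O-:5])[CH2:1]C1>>C[C@@]1(C(F)(F)F)CC[C:4]([O:8][OH:5])=[CH:1]C1`. On the left, the ring carbon C4 is double-bonded to O8. O8 carries the formal positive charge, and the terminal O5 bonded to it carries the negative one. C1 is the ring methylene next to C4, and it holds H1. The ring has six carbons. The ring carbon three bonds from C4 in either direction bears a methyl group and a trifluoromethyl group.

As drawn, from left to right, this step is a 1,4-shift of a hydrogen from the syn alkyl group of a carbonyl oxide to its end oxygen.

As drawn, H1-C1 breaks and H1-O5 forms. In the ring, C1-C4 rises to a double bond, while C4-O8 drops to a single bond.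

Now for the open questions. How high does the saddle point stand above the left-hand structure? Does that height move when the kind of energy changes, when the level changes, or when the medium changes? In which direction does it move each time?

We need a convention for the energies first: energies are given in electronic energy at ωB97M-V/def2-TZVP//B3LYP-D3(BJ)/def2-SVP in the gas phase and a barrier is counted from the reactant at its lowest located minimum, unless something else is named. On that footing, the step has a barrier that comes to 14.4 kcal/mol above the reactant at its lowest located minimum, in electronic energy at ωB97M-V/def2-TZVP//B3LYP-D3(BJ)/def2-SVP in the gas phase.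

Now go through the kinds of energy, one at a time. Zero-point energy is the vibrational energy that a molecule keeps even in its lowest vibrational state. With that term included, the step has a barrier that comes to 11.9 kcal/mol above the reactant at its lowest located minimum, in electronic energy with zero-point energy at ωB97M-V/def2-TZVP//B3LYP-D3(BJ)/def2-SVP in the gas phase. Enthalpy comes next, with a barrier that comes to 11.5 kcal/mol above the reactant at its lowest located minimum, in enthalpy at ωB97M-V/def2-TZVP//B3LYP-D3(BJ)/def2-SVP in the gas phase. The harmonic treatment brings us to a barrier that comes to 12.5 kcal/mol above the reactant at its lowest located minimum, in free energy (harmonic, 1 atm) at ωB97M-V/def2-TZVP//B3LYP-D3(BJ)/def2-SVP in the gas phase. The treatment of the low modes gives a barrier that comes to 12.3 kcal/mol above the reactant at its lowest located minimum, in free energy (low modes after Grimme, 1 atm) at ωB97M-V/def2-TZVP//B3LYP-D3(BJ)/def2-SVP in the gas phase. The standard state is the remaining choice, and the harmonic treatment there gives a barrier that comes to 12.5 kcal/mol above the reactant at its lowest located minimum, in free energy (harmonic, 1 M) at ωB97M-V/def2-TZVP//B3LYP-D3(BJ)/def2-SVP in the gas phase. With the low modes treated as well, the step has a barrier that comes to 12.3 kcal/mol above the reactant at its lowest located minimum, in free energy (low modes after Grimme, 1 M) at ωB97M-V/def2-TZVP//B3LYP-D3(BJ)/def2-SVP in the gas phase.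

Next, hold the geometries still and change the level. Keeping the structures of the saddle point and of the minima on both sides as B3LYP-D3(BJ)/def2-SVP gave them, the barrier in electronic energy above the reactant at its lowest located minimum in the gas phase is 14.7 kcal/mol at B3LYP-D3(BJ)/def2-SVP, 15.8 kcal/mol at M06-2X/6-311+G(d,p), 14.7 kcal/mol at ωB97X-D/def2-SVP and 14.4 kcal/mol at ωB97M-V/def2-TZVP. Two comparisons go with these values. From B3LYP-D3(BJ)/def2-SVP to M06-2X/6-311+G(d,p)//B3LYP-D3(BJ)/def2-SVP the barrier, counted from the reactant at its lowest located minimum, rises by 1.1 kcal/mol; both barriers are in electronic energy in the gas phase. In the second comparison, from B3LYP-D3(BJ)/def2-SVP to ωB97X-D/def2-SVP//B3LYP-D3(BJ)/def2-SVP the barrier, counted from the reactant at its lowest located minimum, moves by 0.0 kcal/mol: the two values count as about the same; both barriers are in electronic energy in the gas phase.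

Two solvents, each in two continuum models, close this part of the answer. First, at B3LYP-D3(BJ)/def2-SVP, in electronic energy, a conductor-like polarizable continuum model of acetonitrile in place of the gas phase raises the barrier, counted from the reactant at its lowest located minimum, by 3.1 kcal/mol. Second, at B3LYP-D3(BJ)/def2-SVP, in electronic energy, the SMD (solvation model based on density) continuum model of acetonitrile in place of the gas phase raises the barrier, counted from the reactant at its lowest located minimum, by 2.7 kcal/mol. Third, at B3LYP-D3(BJ)/def2-SVP, in electronic energy, a conductor-like polarizable continuum model of toluene in place of the gas phase raises the barrier, counted from the reactant at its lowest located minimum, by 1.6 kcal/mol. Fourth, at B3LYP-D3(BJ)/def2-SVP, in electronic energy, the SMD (solvation model based on density) continuum model of toluene in place of the gas phase raises the barrier, counted from the reactant at its lowest located minimum, by 1.1 kcal/mol.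

That leaves the place where the step leads, the right-hand structure. The step has a reaction energy that comes to -22.4 kcal/mol between the minima at the two ends of the path, in electronic energy at ωB97M-V/def2-TZVP//B3LYP-D3(BJ)/def2-SVP in the gas phase. The path also shows a reaction energy that comes to -19.9 kcal/mol between the minima at the two ends of the path, in electronic energy at B3LYP-D3(BJ)/def2-SVP in the gas phase.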